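The structure is drawn as `O=C(c1ccc([N+](=O)[O-])o1)N1CCN(c2ncnc3c2c[c:7]([Cl:6])[c:10](-[c:4]2[c:1]([F:2])ccc(F)[cH:3]2)[cH:5]3)CC1`. Both geometries and energies rest on OrbMol v2, a neural network potential. The walk begins at the far end of the drawing, at a nitro group on a furan ring. The furan carbon on the other side of the ring oxygen carries a carbonyl group, and this carbonyl forms an amide whose nitrogen belongs to a piperazine ring. The opposite nitrogen of the piperazine bonds to the pyrimidine half of a quinazoline, at the carbon next to the ring fusion. The benzene half of the quinazoline holds the remaining substituents: a chlorine and, on the neighbouring carbon, a difluorophenyl ring attached through the bond C4-C10. No bond forms or breaks: this is a turn about the bond between two aromatic rings, through the plane. Of the four atoms beside the axis, C3 bears a hydrogen, C1 bears a fluorine, C5 bears a hydrogen and C7 bears a chlorine. The ring carbon bonded to C3 on its far side carries the second fluorine of the phenyl ring. Going through the plane brings C1 past C5 and C3 past C7.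

The drawing leaves several matters open. How far from the plane do the two rings sit at the minima? Which atoms come nearest each other as the rings go by, and at what distance? Do the bond C4-C10 and the angle at C10 give way during the passage? What energy does the passage cost, and do the two minima lie level?

The shape at the three points comes first. The twist about C4-C10 reads 2° at the transition state, against about 65° at the start and about 65° at the end. The torsion C1-C4-C10-C7 measures 178° at the saddle. Where C1 passes C5, the nearest approach is F2···H5 at 1.93 Å. Where C3 passes C7, the nearest approach is H3···Cl6 at 2.24 Å. C4-C10 goes from 1.49 Å at the start to 1.51 Å at the saddle point and to 1.49 Å at the end. The potential was trained to match ωB97M-V in def2-TZVPD. At the transition state the angle C4-C10-C7 comes to 126°; it is 122° at the start and 122° at the end. The scale is gas-phase electronic energy, from the first minimum. The turn passes through a saddle point 11.2 kcal/mol above the start. The barrier comes from one starting conformer. End minus start comes to 0.2 kcal/mol, and the two count as level. Only this passage was computed, not the one that brings C1 past C7.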